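How does acetylene join this pyrone ring, and how high is the climb on the way?

Let us take it slowly, and start with the groups on the reacting atoms, as drawn here: `O=c1o[cH:3][cH:7][c:5](C(F)(F)F)[cH:1]1.[CH:8]#[CH:6]>>O=C1O[C@@H:3]2[CH:7]=[C:5](C(F)(F)F)[C@H:1]1[CH:8]=[CH:6]2`. In the ring, C1 stands next to the carbonyl carbon, and C3 is bonded to the ring oxygen. C5 carries the trifluoromethyl group and sits between C1 and C7. The ring has six atoms. On the other partner, C6 and C8 are the two ends of the triple bond, and each carries one hydrogen. Two bonds form, C1-C8 and C3-C6. In the drawn product, C1 and C3 are still linked through the ester group, C5 and C7 share a double bond, and so do C6 and C8. As drawn, from left to right, this step is a Diels-Alder reaction of a 2-pyrone with an alkyne.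

Now, here is what a forecaster expected from the structures alone. Acetylene should be a poor partner, with a triple bond that would have to bend on the way up. The forecaster reasoned that the trifluoromethyl group on C5 would help only modestly with an unpolarized alkyne. The forecaster inferred a figure for the barrier from those two points. The forecaster mistook C1 for the more electrophilic end, given its conjugation with the carbonyl, which in fact makes the far end, C3, the electrophilic one. The forecaster concluded that C1-C8 would change before C3-C6. It expected both bonds to form in one stage, with no intermediate. The forecaster judged that the bending of the alkyne would put the transition state centrally on the way.

Let us turn to the calculation. Energies are given in electronic energy at B3LYP-D3(BJ)/def2-SVP in the gas phase, unless something else is named, and a barrier is counted from the complex of the two partners. Bond orders are Wiberg bond orders in the IAO basis.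

Take the pairs C1 with C8 and C3 with C6. 1% into the stretch of the path in which the bonds change, the electronic energy at B3LYP-D3(BJ)/def2-SVP in the gas phase stands at 10.9 kcal/mol above the complex of the two partners; C1-C8 is 2.66 Å long (bond order 0.05), C3-C6 is 2.65 Å long (0.05).

Where does the transition state lie? The transition state lies at 41% of the stretch of the path in which the bonds change. Look again at C1-C8 and C3-C6 at that spot: 41% into the stretch of the path in which the bonds change, the electronic energy at B3LYP-D3(BJ)/def2-SVP in the gas phase stands at 22.7 kcal/mol above the complex of the two partners; C1-C8 is 2.25 Å long (bond order 0.32), C3-C6 is 2.22 Å long (0.33).

How high is that climb? The calculation finds a 25.4 kcal/mol barrier in electronic energy above the complex of the two partners at ωB97M-V/def2-TZVP//B3LYP-D3(BJ)/def2-SVP in the gas phase. Its companion figure is a 22.7 kcal/mol barrier in electronic energy above the complex of the two partners at B3LYP-D3(BJ)/def2-SVP in the gas phase. The blind forecast of 27.0 kcal/mol for the barrier in electronic energy above the complex of the two partners at B3LYP-D3(BJ)/def2-SVP in the gas phase was 4.3 kcal/mol too high.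

Do C1-C8 and C3-C6 change together or one after the other? The blind forecast that C1-C8 would change before C3-C6 along the path does not hold: along the path C3-C6 and C1-C8 change together. At the top of the climb, C3-C6 and C1-C8 are about equally far along at the transition state. The blind forecast that the transition state would be central does not hold: the two forming bonds have made 33% of their change in bond order at the transition state, on average: by that measure (under 40% early, over 60% late) it is early; where it lies on the way, in per cent of the stretch, is another measure. As for the shape of the path, the blind forecast that the path would run in one stage holds: along the path the bonds change in one stage.

Finally, the point at 41% of the stretch of the path in which the bonds change is not the path's end: its energy stands 58.2 kcal/mol above the minimum at the product end of the path. The calculation gives a reaction energy of -35.5 kcal/mol in electronic energy between the minima at the two ends of the path at B3LYP-D3(BJ)/def2-SVP in the gas phase.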